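`c1ccc([N+:2](=[CH2:7])[O-:4])cc1.C[C:8]1=[CH:5]C1`

What can be read off the drawings before anything is computed? Both reactions bring the same small ring, `C[C:8]1=[CH:5]C1`, to a partner whose C7 is a methylene end doubly bonded to N2, with O4 also on N2. In that ring C8 carries the methyl group and C5 carries one hydrogen. Two bonds form, C7-C5 and O4-C8, and a ring of five atoms closes. C7-N2 and C5-C8 each drop to a single bond. What differs? Only the group on N2: phenyl in `[CH2:7]=[N+:2]([O-:4])c1ccccc1`, allyl in `C=CC[N+:2](=[CH2:7])[O-:4]`. N2 forms no new bond, but it is the neighbour of both C7 and O4, the two atoms of that partner that do.

Can a group in that position reach the barrier, and in which direction? The forecaster thought the allyl group would act as a plain alkyl substituent and leave the partner its full dipolar reactivity. The forecaster reasoned that the phenyl group would conjugate with the nitrogen-carbon double bond and stabilize the starting molecule. It reasoned that this stabilization would be largely lost as the new bonds formed. The forecaster expected the lower barrier for the allyl member, with a definite gap to the phenyl member. Barriers are counted from the separated molecules; unless something else is named they are given in electronic energy, in the gas phase, at ωB97M-V/def2-TZVP//B3LYP-D3(BJ)/def2-SVP. As to the order of the two members, the blind forecast that the allyl member would have the lower barrier does not hold: the barrier in electronic energy above the separated molecules at ωB97M-V/def2-TZVP//B3LYP-D3(BJ)/def2-SVP in the gas phase for the phenyl member, 3.2 kcal/mol, is lower than that for the allyl member, 6.5 kcal/mol. The blind forecast of 2.5 kcal/mol for the gap by which the allyl member would lie below the other, both barriers taken in electronic energy above the separated molecules at ωB97M-V/def2-TZVP//B3LYP-D3(BJ)/def2-SVP in the gas phase, came out 5.8 kcal/mol too large.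

What, then, is the difference between the two barriers? The barrier in electronic energy above the separated molecules at ωB97M-V/def2-TZVP//B3LYP-D3(BJ)/def2-SVP in the gas phase of the allyl member lies 3.3 kcal/mol above that of the phenyl member. That is one number for the whole step, and what has to be known next is what each transition state looks like.

The varied group sits on N2, and C7 is bonded to N2. The bond to ask about next is C7-C5. How long is it at the saddle point? C7-C5 at the transition state of the phenyl member, 2.34 Å, is longer than that bond at the transition state of the allyl member, 2.25 Å. O4 is also bonded to N2, and the same question applies to O4-C8. O4-C8 at the transition state of the allyl member, 2.24 Å, is shorter than that bond at the transition state of the phenyl member, 2.33 Å.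

Distances are one measure. How much of each bond's change has been made at that point? The bond orders are of Wiberg's kind, in the IAO basis, at B3LYP-D3(BJ)/def2-SVP. C7-C5 stands at 25% of its change in bond order at the transition state of the phenyl member, and O4-C8 stands at 20% of its change in bond order. C7-C5 stands at 30% of its change in bond order at the transition state of the allyl member, and O4-C8 stands at 25% of its change in bond order. The transition state is early in both members.

Where does the step end, once the ring has closed? The reaction energy in electronic energy between the separate, relaxed molecules of the two sides at ωB97M-V/def2-TZVP//B3LYP-D3(BJ)/def2-SVP in the gas phase for the allyl member, -59.4 kcal/mol, is higher than that for the phenyl member, -62.7 kcal/mol. What do the barriers look like at the level used for the geometries? The barrier in electronic energy above the separated molecules at B3LYP-D3(BJ)/def2-SVP in the gas phase for the phenyl member, -1.7 kcal/mol, is lower than that for the allyl member, 2.1 kcal/mol.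

Does the barrier in this pair go along with the C7-C5 distance at the transition state?

In this pair the lower barrier in electronic energy above the separated molecules at ωB97M-V/def2-TZVP//B3LYP-D3(BJ)/def2-SVP in the gas phase goes with the longer C7-C5 distance at the transition state.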